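`CC[N+:1](=[CH2:7])[O-:2].c1cc(C[C:6]#[CH:8])co1>>CC[N:1]1[CH2:7][CH:8]=[C:6](Cc2ccoc2)[O:2]1`

`CC[N+:1](=[CH2:7])[O-:2].COCC[C:6]#[CH:8]>>CC[N:1]1[CH2:7][CH:8]=[C:6](CCOC)[O:2]1`

The two reactions drawn here belong to one class: read from left to right, each is a 1,3-dipolar cycloaddition of a nitrone to an alkyne.

In both reactions the nitrone is the same molecule: N1 carries an ethyl group and the formally negative oxygen O2, bears the formal positive charge, and is joined by a double bond to the methylene carbon C7. The partner in both is a terminal alkyne, with a hydrogen on C8 and a carbon chain on C6. Two bonds form in each reaction, C7-C8 and O2-C6, and none breaks as drawn. C7-N1 drops to a single bond, the triple bond C8-C6 is drawn as a double bond in the product, and the formal charges on N1 and O2 are gone. In both members C6 carries a methylene carbon, and the one group that is changed stands on that methylene, one carbon away from C6: a 3-furyl group in the 3-furyl member, a methoxymethyl group in the methoxymethyl member. The furan ring of the one and the ether oxygen of the other take part in no bond change as drawn. Each product is a five-membered ring of N1, C7, C8, C6 and O2, with the ethyl group on N1, a hydrogen on C8, and the side chain still on C6.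

The geometries come from the gas phase for both media; two barriers that lie 1.0 kcal/mol or less apart count as too close to call; the numbers compared are electronic energies at B3LYP-D3(BJ)/def2-SVP; the zero of both barriers is the separated molecules. For the 3-furyl member the barrier in the gas phase is 5.8 kcal/mol, for the methoxymethyl member it is 8.9 kcal/mol; between the two lies a gap of 3.1 kcal/mol, the 3-furyl member being the lower. The 3-furyl member's barrier stands at 10.5 kcal/mol and the methoxymethyl member's at 12.4 kcal/mol in a conductor-like polarizable continuum model of acetonitrile; between the two lies a gap of 1.9 kcal/mol, the 3-furyl member being the lower. The 3-furyl member's barrier moves by +4.7 kcal/mol from the gas phase to the conductor-like model of acetonitrile, the methoxymethyl member's by +3.5 kcal/mol; the methoxymethyl member's barrier less the 3-furyl member's makes a gap of +3.1 kcal/mol before the change and of +1.9 kcal/mol after, a move of 1.2 kcal/mol. For the 266 pairs counted in this class, which 274 reactions make up, the same change of medium moves a barrier by 4.0 kcal/mol in the median and a pair's gap by 0.4 kcal/mol, sizes without sign; eight of ten gaps move by 0.8 kcal/mol or less; of the 183 pairs whose gap is called in the gas phase, the order is kept in the conductor-like model of acetonitrile by 162, turned round by 1 and too close to call for 20; the count holds this pair too. Should a further pair of this class come up, the estimate of the gap in the conductor-like model of acetonitrile is the gap in the gas phase, to within 0.8 kcal/mol in eight cases of ten; a single barrier is another matter: its median move, 4.0 kcal/mol, is at least twice the gap's, 0.4 kcal/mol; what is counted is how the change of medium carries through a pair, not the error of the continuum model. Here the gap moves by 1.2 kcal/mol and so lies beyond the 0.8 kcal/mol that eight of ten keep; the pair's order holds: the 3-furyl member has the lower barrier in the gas phase and in the conductor-like model of acetonitrile.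

How often such an estimate holds was counted on some computed cases of the class; for further cases it may hold less often.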